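Start with the drawing. In `CC(=O)c1cccc([C:9]#[N+:6][S-:1])c1` the chain runs C9, N6, S1: C9 carries the aryl ring with its acetyl group, N6 has the formal plus charge, and S1 sits at the end with the formal minus charge and nothing else on it. In `CO[CH:5]=[CH2:8]` the methoxy group sits on C5, and C8 is the bare methylene end. Each molecule brings two reacting ends, and a five-membered ring holding sulfur and nitrogen has to come out.

There are two ways to join them. On the substituted carbon at sulfur path, C9-C8 and S1-C5 form, and the ring is `CO[C@@H:5]1[CH2:8][C:9](c2cccc(C(C)=O)c2)=[N:6][S:1]1`. On the substituted carbon at carbon path, C9-C5 and S1-C8 form, and the ring is `CO[C@@H:5]1[CH2:8][S:1][N:6]=[C:9]1c1cccc(C(C)=O)c1`. In both, C5-C8 drops to a single bond and C9-N6 drops to a double bond. So C5, with its methoxy group, ends up bonded to sulfur on one path and to C9 on the other.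

The forecaster reasoned that the filled orbital of the enol ether would meet the empty orbital of the dipole. The forecaster thought that this empty orbital would be concentrated on C9. It reasoned that the methoxy oxygen would push density through C5 onto C8, and that the filled orbital would be largest there. The forecaster expected that matching these ends would pair C9 with C8 and leave S1 to close onto C5. It argued that bonding at C8 would leave positive character on C5 beside the stabilising methoxy oxygen. The forecaster expected that the substituted carbon at sulfur path would have the lower barrier. The forecaster guessed a size for the gap as well.

Energies are given in electronic energy at ωB97M-V/def2-TZVP//B3LYP-D3(BJ)/def2-SVP in the gas phase, unless something else is named, and a barrier is counted from the separated molecules. The blind forecast that the substituted carbon at sulfur path would have the lower barrier holds: the barrier in electronic energy above the separated molecules at ωB97M-V/def2-TZVP//B3LYP-D3(BJ)/def2-SVP in the gas phase on the substituted carbon at sulfur path, 8.7 kcal/mol, is lower than that on the substituted carbon at carbon path, 12.3 kcal/mol. As to the size of the gap, the blind forecast of 3.0 kcal/mol for the gap by which the substituted carbon at sulfur path would lie below the other, both barriers taken in electronic energy above the separated molecules at ωB97M-V/def2-TZVP//B3LYP-D3(BJ)/def2-SVP in the gas phase, came out 0.6 kcal/mol too small, which counts as a hit.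

The substituted carbon at sulfur path is favoured over the substituted carbon at carbon path, of the paths computed, and the barrier in electronic energy above the separated molecules at ωB97M-V/def2-TZVP//B3LYP-D3(BJ)/def2-SVP in the gas phase of the substituted carbon at carbon path lies 3.6 kcal/mol above that of the substituted carbon at sulfur path. Next comes a second pair of barriers: the barrier in electronic energy above the separated molecules at B3LYP-D3(BJ)/def2-SVP in the gas phase on the substituted carbon at carbon path, 7.1 kcal/mol, is higher than that on the substituted carbon at sulfur path, 3.3 kcal/mol. For the two rings themselves, the reaction energy in electronic energy between the separate, relaxed molecules of the two sides at ωB97M-V/def2-TZVP//B3LYP-D3(BJ)/def2-SVP in the gas phase on the substituted carbon at carbon path, -48.6 kcal/mol, is higher than that on the substituted carbon at sulfur path, -51.8 kcal/mol.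

Now the saddle points. By bond order is meant the Wiberg bond order in the IAO basis, by charge the IAO charge, at B3LYP-D3(BJ)/def2-SVP. The transition state is early in both paths. For the two new bonds of each path, the mean share of their change in bond order that the two forming bonds have made at the transition state of the substituted carbon at sulfur path, 23%, is smaller than that at the transition state of the substituted carbon at carbon path, 32%. Synchronicity comes next: the synchronicity at the transition state of the substituted carbon at carbon path, 0.95, is larger than that at the transition state of the substituted carbon at sulfur path, 0.75.

Then the charges. Of the carbons, the calculation has C9 with a charge of 0.11 e at the transition state of the substituted carbon at sulfur path, C5 with a charge of 0.10 e and C8 with a charge of -0.37 e. The rival structure has C9 with a charge of 0.09 e at the transition state of the substituted carbon at carbon path, C5 with a charge of 0.04 e and C8 with a charge of -0.34 e. On sulfur, the charge on S1 at the transition state of the substituted carbon at carbon path, 0.05 e, is more positive than that at the transition state of the substituted carbon at sulfur path, -0.06 e.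

Does the charge on S1 at the transition state go along with the barrier here?

In this pair the lower barrier in electronic energy above the separated molecules at ωB97M-V/def2-TZVP//B3LYP-D3(BJ)/def2-SVP in the gas phase goes with the more negative charge on S1 at the transition state.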